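The groups at the reacting atoms can be read directly from the reaction as drawn: `CC(C)O[C:5]1=[CH:11][C@H:6]2[CH2:2][CH2:8][C@@H:10]1[C:7](C#N)=[C:9]2C#N>>CC(C)O[c:5]1[cH:11][cH:6][c:9](C#N)[c:7](C#N)[cH:10]1.[CH2:2]=[CH2:8]`. The step drawn here, read from left to right, is a retro-Diels-Alder loss of an alkene from a bicyclooctadiene to an arene. The reactant has two bridgehead carbons, C6 and C10, each bearing one hydrogen, and three two-carbon bridges run between them. One bridge consists of the two methylene carbons C2 and C8, with C2 attached to C6 and C8 attached to C10. A second bridge is the C7-C9 double bond, with one cyano group on C7 and one on C9; C7 is attached to C10 and C9 to C6. The third bridge is the C11-C5 double bond: C5 carries an isopropoxy group through its oxygen and is attached to C10, while C11 carries one hydrogen and is attached to C6. C10 therefore has a substituted carbon on both sides, C5 and C7, whereas C6 has C9 with its cyano group and C11 with its hydrogen. The methylene carbons carry hydrogen alone. Two bonds break in this step, C6-C2 and C10-C8, which join the methylene bridge to the bridgeheads. C2-C8 rises to a double bond, and those two carbons leave as ethene, `C=C`. In the six-membered ring of C5, C11, C6, C9, C7 and C10, the bonds C6-C11, C6-C9, C5-C10 and C10-C7 gain double-bond character, while the drawn double bonds C11-C5 and C7-C9 become bonds of the arene ring. The new benzene ring of `CC(C)O[c:5]1[cH:11][cH:6][c:9](C#N)[c:7](C#N)[cH:10]1` has one hydrogen each on C6 and C10, the isopropoxy group on C5 and cyano groups on the neighbouring atoms C7 and C9. On geometries from B3LYP-D3(BJ)/def2-SVP throughout: electronic energies in the gas phase, with barriers from the reactant at its lowest located minimum. This step's barrier reads 33.1 kcal/mol at B3LYP/def2-SVP and 31.5 kcal/mol at B3LYP-D3(BJ)/def2-SVP, a move by -1.6 kcal/mol. In its class, 78 steps computed alike, the same change comes to -1.0 kcal/mol in the median and to between -1.5 kcal/mol and -0.8 kcal/mol in eight of ten: this step lies under the lower end of that span. A next step of this class computed alike: its barrier at B3LYP/def2-SVP plus the class's median, give or take 0.5 kcal/mol, is what to expect at B3LYP-D3(BJ)/def2-SVP: it held in eight of ten or more of these steps. On this step itself 33.1 kcal/mol with the median added gives 32.1 kcal/mol, 0.6 kcal/mol from the 31.5 kcal/mol at B3LYP-D3(BJ)/def2-SVP: outside that allowance.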